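`C[C:1](C)=[NH:9].N[N:7]([NH2:6])[CH3:8]`

The ring of atoms in which the bonds change, six of them at the saddle point, runs C1, N9, H8, C8, N7, N6 in `C[C:1](C)=[NH:9].N[N:7]([NH2:6])[CH3:8]>>N[N:7]=[CH2:8].C[C:1](C)([NH2:9])[NH2:6]`. Reading the left side: C1 carries two methyl groups and a double bond to N9. N7 carries three groups: the methyl carbon C8, which holds H8, the amino nitrogen N6, and a second amino group. Reading across to the right side: H8 ends on N9, and N6 ends on C1. N6-C1 forms and H8-N9 forms. C8-H8 breaks and N7-N6 breaks. C1-N9 drops to a single bond, and C8-N7 rises to a double bond.

The saddle point and the minima on both sides were optimised at B3LYP-D3(BJ)/def2-SVP in gas phase. Every other level in these notes is a single point on those geometries. Order for later reference: B3LYP/def2-SVP has the basis set of the geometry's level, and M06-2X/def2-TZVP and ωB97M-V/def2-TZVP share another basis set, one functional after the other. Open questions: how far does the barrier shift on going to each of these levels, and how high does it stand at each? What does the reaction energy come to?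

For everything from here on, energies are given in electronic energy at B3LYP-D3(BJ)/def2-SVP in the gas phase, unless something else is named, and a barrier is counted from the separated molecules. Shifts come first, one level at a time. Set against B3LYP-D3(BJ)/def2-SVP, B3LYP/def2-SVP//B3LYP-D3(BJ)/def2-SVP raises the barrier, counted from the separated molecules, by 7.1 kcal/mol, both in electronic energy in the gas phase. Now the change of basis set. Set against B3LYP-D3(BJ)/def2-SVP, M06-2X/def2-TZVP//B3LYP-D3(BJ)/def2-SVP raises the barrier, counted from the separated molecules, by 10.8 kcal/mol, both in electronic energy in the gas phase. The third shift belongs to the remaining level on that basis set. Set against B3LYP-D3(BJ)/def2-SVP, ωB97M-V/def2-TZVP//B3LYP-D3(BJ)/def2-SVP raises the barrier, counted from the separated molecules, by 10.5 kcal/mol, both in electronic energy in the gas phase.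

Now the barriers themselves, starting from the geometry's own level. The optimised saddle point carries a barrier in electronic energy above the separated molecules at B3LYP-D3(BJ)/def2-SVP in the gas phase that comes to 51.0 kcal/mol. The first single point on it yields a barrier in electronic energy above the separated molecules at B3LYP/def2-SVP//B3LYP-D3(BJ)/def2-SVP in the gas phase that comes to 58.2 kcal/mol. Next in the same order stands a barrier in electronic energy above the separated molecules at M06-2X/def2-TZVP//B3LYP-D3(BJ)/def2-SVP in the gas phase that comes to 61.9 kcal/mol. The list of barriers closes with a barrier in electronic energy above the separated molecules at ωB97M-V/def2-TZVP//B3LYP-D3(BJ)/def2-SVP in the gas phase that comes to 61.6 kcal/mol.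

The right side is two molecules: `[CH2:8]=[N:7]N`, with the double bond between N7 and C8, and `C[C:1](C)([NH2:9])[NH2:6]`, with both nitrogens on C1. How do the two sides stand in energy, in the same order of levels? The calculation finds a -21.0 kcal/mol reaction energy in electronic energy between the separate, relaxed molecules of the two sides at B3LYP-D3(BJ)/def2-SVP in the gas phase. The first single point yields a -20.0 kcal/mol reaction energy in electronic energy between the separate, relaxed molecules of the two sides at B3LYP/def2-SVP//B3LYP-D3(BJ)/def2-SVP in the gas phase. After it stands a -21.7 kcal/mol reaction energy in electronic energy between the separate, relaxed molecules of the two sides at M06-2X/def2-TZVP//B3LYP-D3(BJ)/def2-SVP in the gas phase. Closing the list is a -21.2 kcal/mol reaction energy in electronic energy between the separate, relaxed molecules of the two sides at ωB97M-V/def2-TZVP//B3LYP-D3(BJ)/def2-SVP in the gas phase.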